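Both reactions use the same alkyne, `C#CCOC`, and both build the same kind of product, with a five-membered ring. In the hydrogen member the reaction as drawn is `[CH:4]#[N+:5][CH2-:1].COC[C:2]#[CH:7]>>COC[C:2]1=[CH:7][CH:4]=[N:5][CH2:1]1`. C4-C7 forms and C1-C2 forms, and these two new bonds close the ring. In the drawn product C7-C2 stands as a double bond, and the ring holds a second double bond between C4 and N5.

What is changed? The hydrogen member starts from `[CH:4]#[N+:5][CH2-:1]`, and the ethyl member starts from `[CH2-:1][N+:5]#[C:4]CC`, with an ethyl group on C4 in place of the hydrogen. The group sits directly on a reacting atom, the carbon at which C4-C7 forms. The ethyl member ends as `CCC1=NCC(COC)=C1`. Three questions are open. What happens to the barrier? What happens at the transition state? Where does each step end?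

The barrier comes next, and for every energy here, unless the sentence names something else, read every energy as electronic energy at ωB97M-V/def2-TZVP on geometries from B3LYP-D3(BJ)/def2-SVP in the gas phase and every barrier as measured from the separated molecules. In the calculation, from the hydrogen member to the ethyl member the barrier in electronic energy above the separated molecules at ωB97M-V/def2-TZVP//B3LYP-D3(BJ)/def2-SVP in the gas phase goes down by 1.5 kcal/mol, from 7.8 kcal/mol to 6.3 kcal/mol.

The transition states come next, and throughout, by bond order is meant the Wiberg bond order in the IAO basis, at B3LYP-D3(BJ)/def2-SVP. The group stands on C4, and the bond to ask about is C4-C7, set beside C1-C2. How do the two compare in each member? In the calculation, at the transition state of the hydrogen member, C4-C7 and C1-C2 are about equally far along, and C4-C7 and C1-C2 are about equally far along at the transition state of the ethyl member.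

Where on the path do these saddle points stand? Here the transition state is early in both members. And when the two members are set side by side? Computed for both, the two members are about the same in the mean share of their change in bond order that the two forming bonds have made, the share of its change in bond order that C4-C7 has made, the share of its change in bond order that C1-C2 has made and the synchronicity, all at the transition state.

Where does each step end? For the optimised structures of both sides, the reaction energy in electronic energy between the separate, relaxed molecules of the two sides at ωB97M-V/def2-TZVP//B3LYP-D3(BJ)/def2-SVP in the gas phase for the hydrogen member, -96.6 kcal/mol, is higher than that for the ethyl member, -97.7 kcal/mol.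

A second pair of barriers stands beside the first: the barrier in electronic energy above the separated molecules at B3LYP-D3(BJ)/def2-SVP in the gas phase for the hydrogen member, 5.4 kcal/mol, is higher than that for the ethyl member, 3.7 kcal/mol.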